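Question: from the reactant `C[CH:1](C)[CH:4](N)[C:3](=O)[NH2:7]`, which bonds change in each of two rival fragmentations, how far have they come at each saddle point, and how do the two barriers stand?

Read the drawn reactant to begin. C1 is a tertiary carbon that carries two methyl groups and the hydrogen H1. Its neighbour C4 bears an amino group and is bonded to C3, the carbonyl carbon of a primary amide. N7 is the amide nitrogen, and H7 is one of its hydrogens.

The two channels share two events. C1-H1 breaks and C4-C3 breaks, and C4-C1 rises to a double bond, so the enamine `C[C:1](C)=[CH:4]N` appears on both product sides. The fork lies in the fate of H1. In channel 2, written `C[CH:1](C)[CH:4](N)[C:3](=O)[NH2:7]>>C[C:1](C)=[CH:4]N.O=[C:3]=[NH:7].[H][H]`, N7-H7 breaks as well and H1-H7 forms; the other products are `N=C=O` and `[H][H]`, and the reacting atoms form a ring of six atoms at the transition state. In channel 1, written `C[CH:1](C)[CH:4](N)[C:3](N)=O>>C[C:1](C)=[CH:4]N.N[CH:3]=O`, C3-H1 forms, the second product is `NC=O`, and the ring at the transition state has four atoms.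

From the structures alone, the forecaster reasoned that a four-membered arrangement would force the hydrogen through a sharply bent geometry. It thought that the carbonyl carbon would be a poor acceptor for a hydride-like hydrogen. The forecaster argued that the six-membered ring of channel 2 should spread the bond changes out, and that the developing carbon-nitrogen double bond should stabilise the remaining fragment. It expected the loss of hydrogen to be costly too, but the geometric relief should outweigh that. The forecaster expected that channel 2 would have the lower barrier, by a clear gap.

A convention for the energies: unless something else is named, an energy here is an electronic energy at B3LYP-D3/TZVP in the gas phase, and a barrier is counted from the reactant as the data set optimised it on its own. The energies are the RGD1 data set's own, at B3LYP-D3/TZVP; the set assigned each saddle point to its reaction with a trained classifier and reports no path followed from any of them at a DFT level; bond orders and charges are ours, at B3LYP-D3(BJ)/def2-SVP on the data set's geometries. On the ranking of the two barriers, the blind forecast that channel 2 would have the lower barrier does not hold: the barrier in electronic energy at B3LYP-D3/TZVP in the gas phase (above the reactant as the data set optimised it on its own) on channel 2, 92.9 kcal/mol, is higher than that on channel 1, 90.0 kcal/mol. As for its size, the blind forecast of 12.0 kcal/mol for the gap by which channel 2 would lie below the other, both barriers taken in electronic energy at B3LYP-D3/TZVP in the gas phase (above the reactant as the data set optimised it on its own), came out 14.9 kcal/mol too large. Side by side, the barrier in electronic energy at B3LYP-D3/TZVP in the gas phase (above the reactant as the data set optimised it on its own) of channel 2 lies 2.9 kcal/mol above that of channel 1. No winner is named among these channels: the data set holds further channels from this reactant that are not told here.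

The product sides come next: the reaction energy in electronic energy at B3LYP-D3/TZVP in the gas phase (between the molecules of the two sides, each as the data set optimised it on its own) on channel 2, 46.4 kcal/mol, is higher than that on channel 1, 23.0 kcal/mol.

Now the saddle points themselves. A definition is needed here: by bond order is meant the Wiberg bond order in the IAO basis, by charge the IAO charge, at B3LYP-D3(BJ)/def2-SVP on the data set's geometries. In the calculation the transition state is late in both channels. For channel 2, on average the four forming and breaking bonds stand at 64% of their change in bond order at the transition state of channel 2, and at the transition state of channel 2, C1-H1 is further along than C4-C3. For channel 1, on average the three forming and breaking bonds stand at 60% of their change in bond order at the transition state of channel 1. Within its four-membered ring, C1-H1 and C3-H1 are about equally far along at the transition state of channel 1, and at the transition state of channel 1, C4-C3 is less advanced than C1-H1. How evenly the changes are spread is given by one number for each channel: the synchronicity at the transition state of channel 2, 0.94, is larger than that at the transition state of channel 1, 0.70.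

The charges on the shared atoms are the remaining contrast. At the carbon that gives up the hydrogen, the charge on C1 at the transition state of channel 2, 0.09 e, is more negative than that at the transition state of channel 1, 0.20 e. At the carbonyl carbon, the charge on C3 at the transition state of channel 1, 0.30 e, is more negative than that at the transition state of channel 2, 0.43 e. The atoms that only channel 2 involves show a charge of -0.48 e on N7 at the transition state of channel 2 and a charge of 0.12 e on H7. For the migrating hydrogen, the charge on H1 at the transition state of channel 2, -0.09 e, is more negative than that at the transition state of channel 1, 0.04 e. Which charge on H1 goes with which barrier in this pair?

In this pair the lower barrier in electronic energy at B3LYP-D3/TZVP in the gas phase goes with the more positive charge on H1 at the transition state.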